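As drawn in `Fc1ccc([C@@H:9]2[CH2:6][CH:1]=[N:3]2)cc1>>Fc1ccc(/[CH:9]=[N:3]\[CH:1]=[CH2:6])cc1`, a para-fluorophenyl group sits on C9, and it is the one substituent other than hydrogen on any reacting atom. C9 also bears one hydrogen and is the stereocentre of the reactant. Its ring neighbours are C6 and N3. C6 is a methylene carbon with two hydrogens. C1 bears one hydrogen and is joined to N3 by the double bond of the ring. N3 bears neither hydrogen nor any group. The fluorine stands para to C9 on the benzene ring, and the step leaves that ring untouched. The reactant `Fc1ccc([C@@H]2CC=N2)cc1` holds a four-membered ring of one nitrogen and three carbons, with one double bond in it, and it carries no formal charge. The product `C=C/N=C\c1ccc(F)cc1` is open-chain: an imine whose carbon carries the same aryl group and whose nitrogen carries a vinyl group. It also carries no formal charge, and it is built from the same atoms as the reactant. The step drawn here, read from left to right, is a four-electron ring opening of a 1-azetine.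

Read from the two structures, the change comes down to four bonds. C6-C9 breaks, and it is the one ring bond with no counterpart in the product. No bond forms between atoms that were unbonded. C6-C1 rises to a double bond, and C6 becomes the terminal methylene of the vinyl group, with C1 as its inner carbon. N3-C9 rises to a double bond, and this is the imine unit that bears the aryl group. C1-N3 drops to a single bond, and it links the imine nitrogen to the vinyl group. The reacting atoms stay connected as the chain C9, N3, C1, C6, with its two ends no longer joined. No hydrogen moves: C9 and C1 keep one each, and C6 keeps two. The fluorophenyl group stays on C9, which in the product is doubly bonded to N3, so the stereocentre of the reactant is gone. Energies are electronic, at B3LYP-D3(BJ)/def2-SVP in the gas phase, counted from the minimum at the reactant end of the path; how far a bond has come means the share made of its change in Wiberg bond order between the path's two ends. The step has a barrier of 34.7 kcal/mol and a reaction energy of -7.9 kcal/mol. At the saddle point C6-C9 measures 2.17 Å (bond order 0.53). At the saddle point the breaking bond has come 47% of its way; its class, 284 steps computed alike, has a median of 46%, with eight of ten from 44% to 50%: this step lies inside that span. Halved at the median of their reaction energies, -6.2 kcal/mol, these steps show a median of 45% at the saddle points of the more downhill half and of 47% in the other half: in this class the bonds have come less far at the saddle points of the more downhill steps; this step is of the more downhill half. Three classes computed alike, in the order of their median reaction energies, each with that median and with the median of how far the bonds have come at its saddle points: a 1,3-dipolar cycloaddition of an azimine to an alkyne, 158 steps: -51.5 kcal/mol, 30%; a 1,3-dipolar cycloaddition of an azide to an alkene, 434 steps: -21.0 kcal/mol, 35%; this step's class, 284 steps: -6.2 kcal/mol, 46%.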